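Look at the groups around the reacting atoms in `C[C:8](=[O:5])[N:4](C(F)F)[Si:3](C)(C)C>>C/[C:8]([O:5][Si:3](C)(C)C)=[N:4]\C(F)F`. As drawn, from left to right, this step is a 1,3-shift of a silyl group from nitrogen to oxygen. What sits on N4 in the reactant? You find three neighbours there: Si3, which bears three methyl groups; a difluoromethyl carbon, with its two fluorines and one hydrogen; and C8, the carbonyl carbon of an acetyl group. The reactant is an amide with a trimethylsilyl group on its nitrogen. C8 bears a methyl group and is double-bonded to O5. And the product? It is a silyl imidate: O5 stands between C8 and Si3, and N4 has two neighbours, C8 and the difluoromethyl carbon. The drawing places the methyl group on C8 and the difluoromethyl group on N4 on the same side of the carbon-nitrogen double bond. Which bonds are new, and which are gone? Si3-O5 forms and Si3-N4 breaks. What happens between C8 and its two neighbours N4 and O5? N4-C8 rises to a double bond, and C8-O5 drops to a single bond. Neither side carries a formal charge. Only the level of the energy changes: the geometries are those of B3LYP-D3(BJ)/def2-SVP; by reaction energy is meant the difference between the reactant and the product, each at its lowest located minimum; electronic energies in the gas phase are used throughout. At M06-2X/def2-TZVP this step's reaction energy is 0.5 kcal/mol; at ωB97M-V/def2-TZVP it is 1.1 kcal/mol; that is a shift of +0.6 kcal/mol. For this class (198 counted steps), shifts run from +0.5 kcal/mol to +1.4 kcal/mol in eight cases of ten, with a median of +0.9 kcal/mol; this step, one of those counted, lies inside that span. With a further step of this class in hand, the reaction energy at ωB97M-V/def2-TZVP is estimated as the one at M06-2X/def2-TZVP plus 0.9 kcal/mol, usually to within 0.5 kcal/mol, as far as that span reaches from the median; the margin tells how well the one level can stand in for the other in this class, not how accurate either is. Worked on this step, 0.5 kcal/mol plus 0.9 kcal/mol makes 1.4 kcal/mol, against 1.1 kcal/mol at ωB97M-V/def2-TZVP; the difference, 0.3 kcal/mol, is inside the margin.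

How often such an estimate holds was counted on some computed cases of the class; for further cases it may hold less often.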